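`CC(=O)c1ccc(/[CH:4]=[S+:9]/[O-:6])cc1.FC(F)(F)[C:1]#[C:8]C(F)(F)F`

The sulfine carbon C4 bears one hydrogen and a phenyl ring with an acetyl group in the para position. C4 is doubly bonded to S9, and S9 carries O6; as drawn, S9 has a formal positive charge and O6 a formal negative one. On the alkyne, C1 and C8 are triply bonded to each other, and each carries one trifluoromethyl group. The acetyl group stands outside the bonds that change. The reaction as drawn is `CC(=O)c1ccc(/[CH:4]=[S+:9]/[O-:6])cc1.FC(F)(F)[C:1]#[C:8]C(F)(F)F>>CC(=O)c1ccc([C@@H:4]2[S:9][O:6][C:8](C(F)(F)F)=[C:1]2C(F)(F)F)cc1`. As drawn, from left to right, this step is a 1,3-dipolar cycloaddition of a sulfine (a thiocarbonyl oxide) to an alkyne.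

The sulfine contributes the three atoms C4, S9 and O6, and the alkyne contributes C1 and C8. Two bonds form in this step, C4-C1 and O6-C8. C4-S9 drops to a single bond. C1-C8, triple on the left of the scheme, is drawn double on the right, and S9-O6 is drawn single on both sides. The new ring runs from C4 through S9, O6, C8 and C1 and back to C4. The drawn product thus holds a ring of five atoms, with sulfur and oxygen as neighbours and a trifluoromethyl group on each of the two doubly bonded ring carbons.

The structures leave three matters open: where the transition state lies on the path, what barrier belongs to it, and in how many stages the bonds change. Throughout, the level is B3LYP-D3(BJ)/def2-SVP in the gas phase and the energies are given in electronic energy, unless something else is named; a barrier is counted from the complex of the two partners. In addition, by bond order is meant the Wiberg bond order in the IAO basis.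

The atoms to watch are C4 with C1, and O6 with C8. In the calculation, 25% into the stretch of the path in which the bonds change, the electronic energy at B3LYP-D3(BJ)/def2-SVP in the gas phase stands at 9.2 kcal/mol above the complex of the two partners; C4-C1 is 2.56 Å long (bond order 0.12), O6-C8 is 2.21 Å long (0.17).

Where does the transition state lie? The transition state comes at 40% of the stretch of the path in which the bonds change. Judged by how far the bond changes have come, the transition state is early.

How high is the barrier there? The calculation gives a barrier of 10.9 kcal/mol in electronic energy above the complex of the two partners at B3LYP-D3(BJ)/def2-SVP in the gas phase. Next comes a barrier of 16.7 kcal/mol in electronic energy above the complex of the two partners at ωB97M-V/def2-TZVP//B3LYP-D3(BJ)/def2-SVP in the gas phase.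

In how many stages do the bonds change? Along the path the bonds change in one stage.

Beyond the transition state, look once more at the pairs C4 with C1 and O6 with C8. On the computed path, 76% into the stretch of the path in which the bonds change, the electronic energy at B3LYP-D3(BJ)/def2-SVP in the gas phase stands at 17.6 kcal/mol below the complex of the two partners; C4-C1 is 1.93 Å long (bond order 0.78), O6-C8 is 1.46 Å long (0.97). At 76% of that stretch the path is not yet at its end: the energy there lies 42.2 kcal/mol above the minimum at the product end of the path. The step has a reaction energy of -59.8 kcal/mol in electronic energy between the minima at the two ends of the path at B3LYP-D3(BJ)/def2-SVP in the gas phase. Oxidised sulfur needs a larger basis than def2-SVP. With the geometries unchanged, a better level, ωB97M-V/def2-TZVP, gives this step a reaction energy of -54.0 kcal/mol.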